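Student: The same diene and the same alkene can close a ring in four ways; how do I tell the four paths apart, and how high is each barrier?

Begin with what all four share. The diene is `FC(F)(F)[C:4]([CH:3]=[CH2:2])=[CH2:9]`: a four-carbon chain running C2, C3, C4, C9, with the trifluoromethyl group on C4 and methylene groups at C2 and C9. The alkene is `N#C/[CH:6]=[CH:8]/Cl`, where C6 bears the cyano group and C8 bears the chlorine. In every path two new carbon-carbon bonds form between the ends of the diene and the two alkene carbons, and the reacting atoms form a ring of six atoms at the transition state. In every path C2-C3 drops to a single bond, C4-C9 drops to a single bond, C6-C8 drops to a single bond, and C3-C4 rises to a double bond. The product is a cyclohexene each time.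

The fork has two branches. One is which end meets which. In the two meta paths C2-C8 forms and C9-C6 forms, as in `FC(F)(F)[C:4]([CH:3]=[CH2:2])=[CH2:9].N#C/[CH:6]=[CH:8]/Cl>>N#C[C@@H:6]1[CH2:9][C:4](C(F)(F)F)=[CH:3][CH2:2][C@H:8]1Cl`. In the two para paths C2-C6 forms and C9-C8 forms, as in `FC(F)(F)[C:4]([CH:3]=[CH2:2])=[CH2:9].N#C/[CH:6]=[CH:8]/Cl>>N#C[C@@H:6]1[CH2:2][CH:3]=[C:4](C(F)(F)F)[CH2:9][C@H:8]1Cl`. The other branch is the shape of the transition state, endo or exo, for each pairing. That gives exo meta, endo meta, endo para and exo para. Three questions are open. How far have the new bonds come at each saddle point? How evenly do the changes proceed? How high is each barrier from the common zero?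

A word on the yardstick: bond orders are Wiberg bond orders in the IAO basis, at B3LYP-D3(BJ)/def2-SVP. On the exo meta path, C2-C8 has covered 37% of the way to its product bond order at the transition state of the exo meta path, and C9-C6 has covered 32% of the way to its product bond order. The same saddle point has a synchronicity of 0.92 at the transition state of the exo meta path.

Turn to the endo meta path, with the same pair of new bonds. There C2-C8 has covered 36% of the way to its product bond order at the transition state of the endo meta path, and C9-C6 has covered 33% of the way to its product bond order. As for the two against each other, at the transition state of the endo meta path, C2-C8 and C9-C6 are about equally far along. This path shows a synchronicity of 0.95 at the transition state of the endo meta path.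

Now the other pairing. On the endo para path, C2-C6 has covered 30% of the way to its product bond order at the transition state of the endo para path, and C9-C8 has covered 38% of the way to its product bond order. Its saddle point has a synchronicity of 0.88 at the transition state of the endo para path.

On the exo para path, C2-C6 has covered 30% of the way to its product bond order at the transition state of the exo para path, and C9-C8 has covered 40% of the way to its product bond order. Here the calculation finds a synchronicity of 0.86 at the transition state of the exo para path.

Where along the way from reactants to product do these saddle points lie? In the computed bond orders, the transition state is early in all four paths.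

Now the energies, and the convention comes with them: unless something else is named, an energy here is an electronic energy at ωB97M-V/def2-TZVP on geometries from B3LYP-D3(BJ)/def2-SVP in the gas phase, and a barrier is counted from the separated molecules. The exo meta path has a 19.2 kcal/mol barrier in electronic energy above the separated molecules at ωB97M-V/def2-TZVP//B3LYP-D3(BJ)/def2-SVP in the gas phase on the exo meta path. The endo meta path comes to a 20.3 kcal/mol barrier in electronic energy above the separated molecules at ωB97M-V/def2-TZVP//B3LYP-D3(BJ)/def2-SVP in the gas phase on the endo meta path. The endo para path shows a 19.8 kcal/mol barrier in electronic energy above the separated molecules at ωB97M-V/def2-TZVP//B3LYP-D3(BJ)/def2-SVP in the gas phase on the endo para path. The exo para path has a 19.4 kcal/mol barrier in electronic energy above the separated molecules at ωB97M-V/def2-TZVP//B3LYP-D3(BJ)/def2-SVP in the gas phase on the exo para path. The four values span a range of 1.1 kcal/mol between the lowest and the highest value of the barrier in electronic energy above the separated molecules at ωB97M-V/def2-TZVP//B3LYP-D3(BJ)/def2-SVP in the gas phase in the series.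

What does the product side add? For the reaction energies the result is, in rising order of the reaction energy in electronic energy between the separate, relaxed molecules of the two sides at ωB97M-V/def2-TZVP//B3LYP-D3(BJ)/def2-SVP in the gas phase: the endo meta path, -51.8 kcal/mol, and the endo para path, -51.8 kcal/mol, and the exo meta path, -51.8 kcal/mol, and the exo para path, -51.8 kcal/mol, about the same.

Set the paths side by side, one pair at a time. Within the meta pairing, the barrier in electronic energy above the separated molecules at ωB97M-V/def2-TZVP//B3LYP-D3(BJ)/def2-SVP in the gas phase on the endo meta path, 20.3 kcal/mol, is higher than that on the exo meta path, 19.2 kcal/mol. Across the pairings, the barrier in electronic energy above the separated molecules at ωB97M-V/def2-TZVP//B3LYP-D3(BJ)/def2-SVP in the gas phase on the endo para path, 19.8 kcal/mol, and that on the exo meta path, 19.2 kcal/mol, are about the same. For the remaining endo and exo pair, the barrier in electronic energy above the separated molecules at ωB97M-V/def2-TZVP//B3LYP-D3(BJ)/def2-SVP in the gas phase on the endo meta path, 20.3 kcal/mol, and that on the exo para path, 19.4 kcal/mol, are about the same.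

How do the barriers look at the level of the geometries themselves? There the exo meta path has a 13.0 kcal/mol barrier in electronic energy above the separated molecules at B3LYP-D3(BJ)/def2-SVP in the gas phase on the exo meta path, and the exo para path has a 13.0 kcal/mol barrier in electronic energy above the separated molecules at B3LYP-D3(BJ)/def2-SVP in the gas phase on the exo para path.

That leaves the two exo paths to be weighed against each other. In the calculation, the barrier in electronic energy above the separated molecules at ωB97M-V/def2-TZVP//B3LYP-D3(BJ)/def2-SVP in the gas phase of the exo para path and that of the exo meta path lie 0.2 kcal/mol apart, which counts as about the same. On the verdict, the exo meta path and the exo para path lie too close to name a winner.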